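`N[CH:8]1[NH:2][C:5](=O)[CH2:4]1`

Four atoms carry all the change in this step: C8, N2, C5 and C4, and at the saddle point these reacting atoms form a ring of four. The starting material is `NC1CC(=O)N1`, written with labels as `N[CH:8]1[NH:2][C:5](=O)[CH2:4]1`. As drawn, N2 bears a hydrogen and is bonded to C8 and to the carbonyl carbon C5. C5 is bonded to the methylene carbon C4, and C4 is bonded back to C8, which also carries the amino group.

The products are `[H]/[N:2]=[CH:8]/N` and `[CH2:4]=[C:5]=O`, so the molecule comes apart into two pieces. C8-C4 breaks and N2-C5 breaks. These two bonds lie opposite each other. The other two stay: C8-N2 rises to a double bond, and C4-C5 rises to a double bond. The first fragment keeps the amino group on C8, the second keeps the oxygen on C5.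

A synthetic chemist reading such a result wants to know what the fragmentation costs. A barrier always belongs to some level of theory, though. The saddle point and the minima on both sides of it were optimised at B3LYP-D3(BJ)/def2-SVP, and each further level is a single point on those structures. How high is the barrier at the geometry's own level? How much does the number move on going to each of the other levels? Does the dispersion term matter for this saddle point?

One convention comes before any number: energies are given in electronic energy at B3LYP-D3(BJ)/def2-SVP in the gas phase, unless something else is named, and a barrier is counted from the minimum at the reactant end of the path.

The shifts come ahead of the barriers themselves. To begin with the dispersion term: at B3LYP-D3(BJ)/def2-SVP, in electronic energy, the D3(BJ) dispersion term moves the barrier, counted from the minimum at the reactant end of the path, by 0.4 kcal/mol, which counts as about the same. Next comes the step away from this level to another one with another basis set: set against B3LYP-D3(BJ)/def2-SVP, M06-2X/def2-TZVP//B3LYP-D3(BJ)/def2-SVP raises the barrier, counted from the minimum at the reactant end of the path, by 2.9 kcal/mol, both in electronic energy in the gas phase. For the remaining level the same comparison applies: set against B3LYP-D3(BJ)/def2-SVP, ωB97M-V/def2-TZVP//B3LYP-D3(BJ)/def2-SVP raises the barrier, counted from the minimum at the reactant end of the path, by 4.2 kcal/mol, both in electronic energy in the gas phase.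

Now the barriers, in the same order of levels. According to the calculation, the barrier in electronic energy above the minimum at the reactant end of the path in the gas phase, always with the saddle point and the minima on both sides as optimised at B3LYP-D3(BJ)/def2-SVP, comes to 45.9 kcal/mol at B3LYP-D3(BJ)/def2-SVP, 46.3 kcal/mol at B3LYP/def2-SVP, 48.8 kcal/mol at M06-2X/def2-TZVP and 50.1 kcal/mol at ωB97M-V/def2-TZVP.

What is left is the energy balance between the ring compound and the two fragments. At the geometry's own level the calculation finds a 20.5 kcal/mol reaction energy in electronic energy between the minima at the two ends of the path at B3LYP-D3(BJ)/def2-SVP in the gas phase. With the dispersion term left out it comes to a 19.7 kcal/mol reaction energy in electronic energy between the minima at the two ends of the path at B3LYP/def2-SVP//B3LYP-D3(BJ)/def2-SVP in the gas phase. The next single point yields a 19.1 kcal/mol reaction energy in electronic energy between the minima at the two ends of the path at M06-2X/def2-TZVP//B3LYP-D3(BJ)/def2-SVP in the gas phase. The final single point has a 20.4 kcal/mol reaction energy in electronic energy between the minima at the two ends of the path at ωB97M-V/def2-TZVP//B3LYP-D3(BJ)/def2-SVP in the gas phase.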